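`CC(=O)C[C@:1]1([Cl:8])[N:4]=[N:9]1>>CC(=O)C[C:1][Cl:8].[N:4]#[N:9]`

`COC(=O)OC[C@@:1]1([Cl:8])[N:4]=[N:9]1>>COC(=O)OC[C:1][Cl:8].[N:4]#[N:9]`

Each of the two reactions drawn here, read from left to right, is a loss of dinitrogen from a diazirine to a carbene.

The single change between the two structures is the group on the methylene carbon: the acetyl member has an acetyl group there, the methoxycarbonyloxy member a methoxycarbonyloxy group. In the acetyl member the carbonyl carbon of the group is bonded to the methylene and carries a methyl. In the methoxycarbonyloxy member an oxygen is bonded to the methylene, and that oxygen is bonded to a carbonyl carbon carrying a methoxy group. Each reactant is a diazirine, a three-membered ring of one carbon and two nitrogens. The ring atoms are C1, N4 and N9, with N4 and N9 drawn doubly bonded to each other. C1 bears chlorine, Cl8, and the methylene carbon. In both members C1-N4 and C1-N9 break, and no bond forms. N4-N9 is drawn double in the ring and triple in the product. The methylene carbon is the neighbour of C1, and the changed group is bonded to that methylene: it sits two bonds from C1, on an atom that neither gains nor loses a bond. The products are dinitrogen, from N4 and N9, and a carbene whose C1 holds Cl8 and the methylene carbon with the changed group still on it.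

At 1.0 kcal/mol or less a gap counts as too close to call; all barriers here are electronic energies in the gas phase; both members' barriers are counted from the reactant at its lowest located minimum; each structure is the one optimised at B3LYP-D3(BJ)/def2-SVP, whatever the level of its energy.

At B3LYP/def2-SVP one finds a barrier of 35.3 kcal/mol for the acetyl member and of 32.3 kcal/mol for the methoxycarbonyloxy member; between the two lies a gap of 3.0 kcal/mol, the methoxycarbonyloxy member being the lower.

At B3LYP-D3(BJ)/def2-SVP the barrier is 35.6 kcal/mol for the acetyl member and 32.0 kcal/mol for the methoxycarbonyloxy member; the gap is 3.6 kcal/mol, and the lower barrier is the methoxycarbonyloxy member's.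

The barriers move by +0.3 kcal/mol for the acetyl member and by -0.3 kcal/mol for the methoxycarbonyloxy member between B3LYP/def2-SVP and B3LYP-D3(BJ)/def2-SVP; the gap between the two, counted as the methoxycarbonyloxy member's barrier less the acetyl member's, changes from -3.0 kcal/mol to -3.6 kcal/mol, by 0.6 kcal/mol.

With 102 pairs of 78 reactions of this class counted, barriers move by 0.5 kcal/mol in the median, gaps by 0.4 kcal/mol, each taken without its sign; in eight of ten pairs the gap moves by 0.7 kcal/mol at most; among the 61 pairs with a called gap at B3LYP/def2-SVP the order is the same at B3LYP-D3(BJ)/def2-SVP for 55, the other way round for none and too close to call for 6; this pair is among those counted.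

If a further pair of this class is in question, the gap at B3LYP/def2-SVP carries over to B3LYP-D3(BJ)/def2-SVP as it is, within 0.7 kcal/mol in eight cases of ten; against a gap's 0.4 kcal/mol, a barrier's own median move is 0.5 kcal/mol: more, but not twice as much; what is counted is how the change of level carries through a pair, not the error of either level.

This pair's gap moves by 0.6 kcal/mol, within the 0.7 kcal/mol that eight of ten keep; the methoxycarbonyloxy member has the lower barrier at B3LYP/def2-SVP and at B3LYP-D3(BJ)/def2-SVP alike: the order holds.

How often such an estimate holds was counted on some computed cases of the class; for further cases it may hold less often.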